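Notes to self, for later. Two new bonds have to be made in `O=C1CC[N+:3](=[CH2:2])[N-:5]1.CC(=O)[C:7]#[CH:1]>>CC(=O)[C:7]1=[CH:1][N:5]2C(=O)CC[N:3]2[CH2:2]1`: C2-C7 and N5-C1. No bond breaks outright. C2-N3 drops to a single bond, and C7-C1 is drawn triple on the left and double on the right.

Reading the left side: C2 is the methylene carbon on N3, and N3 carries the formal plus charge. N5 carries the formal minus charge and is bonded to the carbonyl carbon of a five-membered ring. In the other molecule, C7 bears the acetyl group and C1 is the alkyne end that keeps its hydrogen. The product is two five-membered rings sharing both nitrogen atoms, with the acetyl group still on C7.

The step drawn here, read from left to right, is a 1,3-dipolar cycloaddition of an azomethine imine to an alkyne.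

The saddle point and the minima on both sides were optimised at B3LYP-D3(BJ)/def2-SVP; every other level is a single point on those geometries. What is open? How high is the barrier, how much does its number change from level to level on the same structures, and what happens to it with a different starting point? For the bookkeeping, unless something else is named, an energy here is an electronic energy at B3LYP-D3(BJ)/def2-SVP in the gas phase and a barrier is counted from the separated molecules.

Shifts come first. Take the change of basis set: set against B3LYP-D3(BJ)/def2-SVP, B3LYP-D3(BJ)/def2-TZVP//B3LYP-D3(BJ)/def2-SVP raises the barrier, counted from the separated molecules, by 3.8 kcal/mol; both barriers are in electronic energy in the gas phase. Then the switch to another functional with another basis set: set against B3LYP-D3(BJ)/def2-SVP, M06-2X/6-31G(d)//B3LYP-D3(BJ)/def2-SVP raises the barrier, counted from the separated molecules, by 1.3 kcal/mol; both barriers are in electronic energy in the gas phase.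

Now the barriers themselves: level after level on the same structures (the saddle point and the minima on both sides, from B3LYP-D3(BJ)/def2-SVP), the barrier in electronic energy above the separated molecules in the gas phase reads 0.3 kcal/mol at B3LYP-D3(BJ)/def2-SVP, 4.1 kcal/mol at B3LYP-D3(BJ)/def2-TZVP and 1.6 kcal/mol at M06-2X/6-31G(d).

The two molecules also meet in a complex on the way to the saddle point, which gives a second starting point. How high is the climb from there? The single points on these structures give a barrier of 13.1 kcal/mol in electronic energy above the complex of the two partners at M06-2X/6-31G(d)//B3LYP-D3(BJ)/def2-SVP in the gas phase. Back at the level of the optimisation, the step carries a barrier of 12.4 kcal/mol in electronic energy above the complex of the two partners at B3LYP-D3(BJ)/def2-SVP in the gas phase. Setting the two starting points side by side, counted from the complex of the two partners the barrier in electronic energy at B3LYP-D3(BJ)/def2-SVP in the gas phase is 12.1 kcal/mol higher than counted from the separated molecules. One caution: in a basis of this size each partner borrows the other's basis functions once the two are close, which lowers the complex and the transition state by a few kcal/mol against the separated molecules (basis-set superposition).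

Final question: how much energy separates the product `CC(=O)C1=CN2C(=O)CCN2C1` from the two starting molecules? At the level of the optimisation, the step has a reaction energy that comes to -69.4 kcal/mol in electronic energy between the separate, relaxed molecules of the two sides at B3LYP-D3(BJ)/def2-SVP in the gas phase. With the change of basis set, the step has a reaction energy that comes to -60.0 kcal/mol in electronic energy between the separate, relaxed molecules of the two sides at B3LYP-D3(BJ)/def2-TZVP//B3LYP-D3(BJ)/def2-SVP in the gas phase. The remaining single point gives a reaction energy that comes to -70.4 kcal/mol in electronic energy between the separate, relaxed molecules of the two sides at M06-2X/6-31G(d)//B3LYP-D3(BJ)/def2-SVP in the gas phase.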